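What can be read off the drawing first? The reactant `C[C:5]1=[C:7](c2cccc(F)c2)[C@@H:4]2CC[C@H:3]1[C:2]2=[O:6]` is a bridged ketone: the carbonyl carbon C2 joins the two bridgehead carbons C3 and C4. A double bond links C5 and C7. C5 carries a methyl group and is bonded to C3, while C7 is bonded to C4 and carries the group that varies. That group is 3-fluorophenyl in one member and formyl in the other, `C[C:5]1=[C:7](C=O)[C@H:4]2CC[C@@H:3]1[C:2]2=[O:6]`. Two bonds break, C3-C2 and C4-C2, and C2 leaves with O6 as carbon monoxide. C4-C7 and C5-C3 rise to double bonds and C2-O6 to a triple bond, while C7-C5 drops to a single bond. The varied group therefore sits on neither atom that loses a bond to C2; it stands next to C4, one of those two atoms.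

What might this change do to the step? The drawing alone leaves that open. The forecaster reasoned that a formyl group would lie flat and conjugate with the diene taking shape. It expected the 3-fluorophenyl ring to twist out of the alkene plane, and it judged that ring's help to the growing diene to be partial. The forecaster thought the formyl group would also lower the alkene-derived orbitals that mix with the departing carbonyl fragment. Both effects should point the same way. The forecaster concluded that the formyl member would have the lower barrier, and it expected a gap of a definite size between the two.

For the energies, barriers are counted from the reactant at its lowest located minimum; unless something else is named they are given in electronic energy, in the gas phase, at ωB97M-V/def2-TZVP//B3LYP-D3(BJ)/def2-SVP. As to the direction of the effect, the blind forecast that the formyl member would have the lower barrier holds: the barrier in electronic energy above the reactant at its lowest located minimum at ωB97M-V/def2-TZVP//B3LYP-D3(BJ)/def2-SVP in the gas phase for the formyl member, 38.0 kcal/mol, is lower than that for the 3-fluorophenyl member, 39.3 kcal/mol. The blind forecast of 1.5 kcal/mol for the gap by which the formyl member would lie below the other, both barriers taken in electronic energy above the reactant at its lowest located minimum at ωB97M-V/def2-TZVP//B3LYP-D3(BJ)/def2-SVP in the gas phase, came out 0.2 kcal/mol too large, which counts as a hit. Across the pair, the barrier in electronic energy above the reactant at its lowest located minimum at ωB97M-V/def2-TZVP//B3LYP-D3(BJ)/def2-SVP in the gas phase of the formyl member lies 1.3 kcal/mol below that of the 3-fluorophenyl member. A sceptic asks for a second scale. The barrier in electronic energy above the reactant at its lowest located minimum at B3LYP-D3(BJ)/def2-SVP in the gas phase for the 3-fluorophenyl member, 36.5 kcal/mol, is higher than that for the formyl member, 34.3 kcal/mol.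

What has to be known next is the shape of each saddle point. The group stands next to C4, and C3 lies on the opposite side of the bridge. How long are C4-C2 and C3-C2 at each saddle point? In the optimised geometries, C4-C2 at the transition state of the 3-fluorophenyl member, 2.04 Å, is shorter than C3-C2, 2.16 Å. For the other member, C3-C2 at the transition state of the formyl member, 2.23 Å, is longer than C4-C2, 2.01 Å.

Lengths alone may mislead, and a measure of bonding is needed as well. Bond orders are Wiberg bond orders in the IAO basis, at B3LYP-D3(BJ)/def2-SVP. On that measure and on one of the distances, the two members are about the same in the C4-C2 distance, the share of its change in bond order that C4-C2 has made and the share of its change in bond order that C3-C2 has made, all at the transition state. Where along the path does each saddle point sit? The transition state is central in both members. And where does the step end? In the calculation, the reaction energy in electronic energy between the separate, relaxed molecules of the two sides at ωB97M-V/def2-TZVP//B3LYP-D3(BJ)/def2-SVP in the gas phase for the formyl member, 8.8 kcal/mol, is lower than that for the 3-fluorophenyl member, 10.1 kcal/mol.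

One distance is still open. C3-C2 at the transition state of the formyl member, 2.23 Å, is longer than that bond at the transition state of the 3-fluorophenyl member, 2.16 Å. Does the barrier go along with the C3-C2 distance at the transition state?

In this pair the lower barrier in electronic energy above the reactant at its lowest located minimum at ωB97M-V/def2-TZVP//B3LYP-D3(BJ)/def2-SVP in the gas phase goes with the longer C3-C2 distance at the transition state.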